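In `FC(F)(F)/[C:1]([C:9](c1ccccc1)=[CH2:6])=[CH:4]/[CH3:5]>>FC(F)(F)/[C:1](=[C:9](\c1ccccc1)[CH3:6])[CH:4]=[CH2:5]`, one bond has to be made, H5-C6, and one has to be broken, H5-C5. No carbon-carbon bond is made or lost outright; the other changes are shifts of double bonds along the carbon skeleton. Read the reactant from one end: C6 is a methylene end, double-bonded to C9; C9 carries the phenyl ring and is singly bonded to C1; C1 carries the trifluoromethyl group and is double-bonded to C4; C4 bears one hydrogen and is singly bonded to C5, a methyl carbon with H5 among its three hydrogens. So the five carbons C6, C9, C1, C4 and C5 form an open chain, with a conjugated diene on four of them and the methyl group at the fifth. H5 passes from one end of that chain to the other, and both double bonds shift with it. C5-C4 rises to a double bond and C4-C1 drops to a single bond. C1-C9 rises to a double bond and C9-C6 drops to a single bond. The product is again a conjugated diene, now on C5, C4, C1 and C9, and C6 has become a methyl group, held on C9 beside the phenyl ring. In the reactant as drawn, C5 and C9 stand on the same side of the C4-C1 double bond. In the product as drawn, the phenyl ring and the trifluoromethyl group share one side of the C1-C9 double bond, so C6 and C4 share the other. One molecule goes in and one comes out, and the two are isomers. Neither structure bears a formal charge. How high is the barrier to carrying H5 from C5 to C6?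

Energies are electronic, at B3LYP-D3(BJ)/def2-SVP; the barrier is counted from the minimum at the reactant end of the path; each number in a solvent rests on single points at the gas-phase geometries and is set against the gas phase; 0.5 kcal/mol or less counts as about the same. For the passage of H5 between the two end carbons, the calculation finds a barrier of 35.7 kcal/mol in the gas phase. The conductor-like model raises the barrier by 0.2 kcal/mol in acetonitrile and raises it by 0.1 kcal/mol in toluene: both count as about the same as in the gas phase. SMD lowers the barrier by 0.3 kcal/mol in acetonitrile and lowers it by 0.4 kcal/mol in toluene: both count as about the same as in the gas phase. For each solvent the two continuum models, the conductor-like one and SMD, give barriers within 0.5 kcal/mol of each other. Charges are IAO charges. The named atoms are the five chain carbons C6, C9, C1, C4 and C5 and the migrating hydrogen H5; at them H5-C6 forms, H5-C5 breaks, C5-C4 rises to a double bond, C1-C9 rises to a double bond, C4-C1 drops to a single bond and C9-C6 drops to a single bond. The named atoms bear about as much charge, whatever its sign, at the transition state as at the reactant end of the path. Take 100 steps computed alike whose named atoms bear about as much charge, signs aside, at the transition state: acetonitrile in the conductor-like model lowers the barrier in 48 of them, leaves it about the same in 35 and raises it in 17; this step is among the 35 with about the same barrier; in SMD acetonitrile leaves this step's barrier about the same.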